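How far has the one new bond of this reaction come by the time the top of the barrier is reached? The reaction as drawn is `C/[CH:2]=[CH:6]/[N-:3][N+:1]#[C:8]c1cc(F)cc(F)c1>>C[C@@H:2]1[CH:6]=[N:3][N:1]=[C:8]1c1cc(F)cc(F)c1`.

As drawn, from left to right, this step is a 1,5-electrocyclisation of an N-vinyl nitrile imine.

Read the left side from the methyl end. C2 bears the methyl group and is double-bonded to C6. C6 is joined to N3, which carries a formal minus charge. N3 is joined to N1, which carries a formal plus charge, and N1 is triple-bonded to C8, the carbon that bears the difluorophenyl ring. The product holds a five-membered ring. C8-C2 forms and closes it. C6-C2 drops to a single bond, N3-C6 rises to a double bond, and C8-N1 is drawn triple on the left and double on the right.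

What has to be known? The length of the new bond comes before anything else. The optimised saddle point has C8-C2 at 2.41 Å at the transition state, against C8-C2 at 1.51 Å at the product end of the path. How far is that in terms of bonding? The bond orders are of Wiberg's kind, in the IAO basis and the charges are IAO charges, at B3LYP-D3(BJ)/def2-SVP. C8-C2 has made 28% of its change in bond order at the transition state. What of the bonds already in the chain? The same structure shows C6-C2 with a bond order of 1.52 and N3-C6 with a bond order of 1.35. Along the nitrogen stretch it shows C8-N1 with a bond order of 1.93 and N3-N1 with a bond order of 1.37. Where between reactant and product does that place the saddle point? This is an early transition state. Is there a pause on the way, or a single passage? The path runs in one stage.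

Does charge pass between the two carbons that join? The calculation has a charge of 0.04 e on C8 at the reactant end of the path and a charge of 0.02 e on C8 at the transition state. For the other carbon it has a charge of -0.19 e on C2 at the reactant end of the path and a charge of -0.17 e on C2 at the transition state.

Now the height, and how much it hangs on the method. Here the level is ωB97M-V/def2-TZVP//B3LYP-D3(BJ)/def2-SVP in the gas phase, energies are told in electronic energy and a barrier is measured from the reactant at its lowest located minimum, save where something else is named. Keeping the structures of the saddle point and of the minima on both sides as B3LYP-D3(BJ)/def2-SVP gave them, the barrier in electronic energy above the reactant at its lowest located minimum in the gas phase is 17.5 kcal/mol at B3LYP-D3(BJ)/def2-SVP, 16.7 kcal/mol at B3LYP/6-31G(d), 16.6 kcal/mol at M06-2X/6-31G(d), 17.0 kcal/mol at ωB97X-D/def2-SVP and 12.8 kcal/mol at ωB97M-V/def2-TZVP. Does a continuum of acetonitrile move it? The barrier, counted from the reactant at its lowest located minimum, falls by 1.1 kcal/mol on the way from the gas phase into a conductor-like polarizable continuum model of acetonitrile, at B3LYP-D3(BJ)/def2-SVP, in electronic energy. With the second model, the barrier, counted from the reactant at its lowest located minimum, moves by 0.9 kcal/mol on the way from the gas phase into the SMD (solvation model based on density) continuum model of acetonitrile, at B3LYP-D3(BJ)/def2-SVP, in electronic energy: the two values count as about the same.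

Where does the step end? The path reaches the ring with a reaction energy that comes to -50.1 kcal/mol in electronic energy between the reactant and the product, each at its lowest located minimum at ωB97M-V/def2-TZVP//B3LYP-D3(BJ)/def2-SVP in the gas phase.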